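On seeing `C1C[CH:5]([CH:6]=[O:2])[CH2:7]1` drawn beside `[CH:5]1=[CH:7]CC1`, `[H][H]` and `[C-]#[O+]`, the forecaster thought at once of an elimination that should cost a great deal. The forecaster reasoned that three sigma bonds would have to be partly given up before the new bond between the two hydrogens and the new pi bonding could pay anything back. It reasoned from an open-chain aldehyde as the reference case and expected the ring to add to that figure. The forecaster argued that putting the alkene inside a four-membered ring would cost something extra, and that the ring would also limit how well C7-H7 could line up with the formyl group. Both effects, in the forecaster's view, should push the barrier upward.

On the geometry, the forecaster pictured the formyl hydrogen H6 leaving somewhat like a hydride as C6 becomes carbon monoxide. C6-H6 should therefore be clearly stretched at the saddle point. The forecaster judged C7-H7 to be the stronger bond and expected it to be stretched to a similar or slightly smaller extent. With both bonds to hydrogen expected to be stretched in this manner, the forecaster concluded that the transition state would be late.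

What the drawn structures say is plain enough. The aldehyde carbon C6 hangs on ring carbon C5, and C7 is the ring carbon next to C5. H6-H7 forms, while C6-H6, C7-H7 and C6-C5 break. In the product C5-C7 rises to a double bond. The reacting atoms H6, C6, C5, C7 and H7 form a ring of five atoms at the transition state.

The saddle point and the energies at ωB97X-D3/def2-TZVP are those of the data set of Grambow, Pattanaik and Green: enthalpies in the gas phase, each side as the set optimised it, the molecules of a side together as one complex. The set checked that the motion of the imaginary mode fits the bonds that change and reports no path followed down from the saddle point. Bond orders (Wiberg, IAO basis) and IAO charges are ours, at B3LYP-D3(BJ)/def2-SVP on the set's geometries, as is any energy named at that level.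

Take the formyl bond to hydrogen to begin with. The optimised structures show a C6-H6 distance of 1.11 Å in the reactant and a C6-H6 distance of 1.67 Å at the transition state. The forecast of 1.50 Å for C6-H6 is 0.17 Å shorter than the calculated value. The ring's own bond to hydrogen comes next, with a C7-H7 distance of 1.09 Å in the reactant and a C7-H7 distance of 1.57 Å at the transition state. For this bond, the forecast of 1.45 Å for C7-H7 is 0.12 Å shorter than the calculated value and counts as a hit. Set side by side, C7-H7 at the transition state, 1.57 Å, is shorter than C6-H6, 1.67 Å.

The other two distances complete the five-membered arrangement. The carbon-carbon bond to the carbonyl group has a C6-C5 distance of 1.50 Å in the reactant and a C6-C5 distance of 2.02 Å at the transition state. Between the two hydrogens the calculation finds an H6-H7 distance of 0.87 Å, to be set against an H6-H7 distance of 0.75 Å in the products' complex. The mode at the saddle point has a single imaginary frequency of 1128i cm-1.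

Bond orders describe the same picture in another currency. On the two bonds to hydrogen, the bond order of C6-H6 at the transition state, 0.28, and that of C7-H7, 0.32, are about the same. The new bond appears as H6-H7 with a bond order of 0.59 at the transition state, and the two bonds that gain order appear as O2-C6 with a bond order of 2.28 and C5-C7 with a bond order of 1.41. The hydrogens carry 0.08 e on H6 in the reactant and 0.00 e on H6 at the transition state; for the other one it is 0.13 e on H7 in the reactant and 0.02 e on H7 at the transition state.

How far has each bond come? In shares of the whole change, C6-H6 has made 69% of its change in bond order, and C7-H7 has made 66% of its change in bond order. Likewise H6-H7 has made 59% of its change in bond order, and C6-C5 has made 56% of its change in bond order. Over all of them, the four forming and breaking bonds have made 63% of their change in bond order on average. As to where the saddle point stands, the blind forecast that the transition state would be late holds: the transition state is late.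

Now the energies. The products come out with a reaction energy of 38.3 kcal/mol. For the way back there is a reverse barrier above the products' complex that comes to 38.9 kcal/mol. In the forward direction the computed result is a 77.2 kcal/mol barrier above the reactant. The blind forecast of 83.0 kcal/mol for the barrier lies 5.8 kcal/mol over the calculated value.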